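`COC(=O)C[N:6]=[N+:3]=[N-:5].c1cc([C:1]#[CH:2])ccn1`

Bonds to make, for a start: N6-C1 and N5-C2, in `COC(=O)C[N:6]=[N+:3]=[N-:5].c1cc([C:1]#[CH:2])ccn1>>COC(=O)C[n:6]1[n:3][n:5][cH:2][c:1]1-c1ccncc1`. N5 is the terminal nitrogen of the azide and bonds to C2, which carries the hydrogen. N6 carries the methylene next to the ester group and bonds to C1, which carries the pyridine ring. As drawn, no bond breaks: N6, N3 and N5 remain a chain, and C1 stays bonded to C2. The product has a five-membered ring of three nitrogens and two carbons.

As drawn, from left to right, this step is a 1,3-dipolar cycloaddition of an azide to an alkyne.

The saddle point and the minima on both sides were optimised at B3LYP-D3(BJ)/def2-SVP, and every other level here is a single point on those geometries. How high is the saddle point above the separated molecules? How far does that number differ from level to level, and what does each level give for the reaction energy?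

The level here is B3LYP-D3(BJ)/def2-SVP in the gas phase and the kind of energy electronic energy, save where another is named; a barrier is measured from the separated molecules. The calculation gives this step an 11.8 kcal/mol barrier at B3LYP-D3(BJ)/def2-SVP in the gas phase, in electronic energy, above the separated molecules. Between the two ends of the step lies a reaction energy of -75.0 kcal/mol at B3LYP-D3(BJ)/def2-SVP in the gas phase, in electronic energy, between the separate, relaxed molecules of the two sides.

Swap the basis set to begin with, and keep everything else. That single point yields a 10.9 kcal/mol barrier at B3LYP-D3(BJ)/6-31G(d)//B3LYP-D3(BJ)/def2-SVP in the gas phase, in electronic energy, above the separated molecules. For the two ends it has a reaction energy of -76.2 kcal/mol at B3LYP-D3(BJ)/6-31G(d)//B3LYP-D3(BJ)/def2-SVP in the gas phase, in electronic energy, between the separate, relaxed molecules of the two sides. Set against B3LYP-D3(BJ)/def2-SVP, B3LYP-D3(BJ)/6-31G(d)//B3LYP-D3(BJ)/def2-SVP moves the barrier, counted from the separated molecules, by 0.9 kcal/mol, which counts as about the same, both in electronic energy in the gas phase.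

Next come B3LYP/def2-SVP and B3LYP/6-31G(d), one basis set after the other. The def2-SVP member of this pair has a 22.2 kcal/mol barrier at B3LYP/def2-SVP//B3LYP-D3(BJ)/def2-SVP in the gas phase, in electronic energy, above the separated molecules. Its figure for the whole step is a reaction energy of -67.5 kcal/mol at B3LYP/def2-SVP//B3LYP-D3(BJ)/def2-SVP in the gas phase, in electronic energy, between the separate, relaxed molecules of the two sides. Set against B3LYP-D3(BJ)/def2-SVP, B3LYP/def2-SVP//B3LYP-D3(BJ)/def2-SVP raises the barrier, counted from the separated molecules, by 10.4 kcal/mol, both in electronic energy in the gas phase. Its partner in the pair has a 21.3 kcal/mol barrier at B3LYP/6-31G(d)//B3LYP-D3(BJ)/def2-SVP in the gas phase, in electronic energy, above the separated molecules. For the whole step, that single point has a reaction energy of -68.7 kcal/mol at B3LYP/6-31G(d)//B3LYP-D3(BJ)/def2-SVP in the gas phase, in electronic energy, between the separate, relaxed molecules of the two sides. Set against B3LYP-D3(BJ)/def2-SVP, B3LYP/6-31G(d)//B3LYP-D3(BJ)/def2-SVP raises the barrier, counted from the separated molecules, by 9.5 kcal/mol, both in electronic energy in the gas phase.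

Two further levels remain, each with a functional of its own. The saddle point now stands at a 17.2 kcal/mol barrier at M06-2X/6-31G(d)//B3LYP-D3(BJ)/def2-SVP in the gas phase, in electronic energy, above the separated molecules. The step as a whole comes to a reaction energy of -79.1 kcal/mol at M06-2X/6-31G(d)//B3LYP-D3(BJ)/def2-SVP in the gas phase, in electronic energy, between the separate, relaxed molecules of the two sides. Set against B3LYP-D3(BJ)/def2-SVP, M06-2X/6-31G(d)//B3LYP-D3(BJ)/def2-SVP raises the barrier, counted from the separated molecules, by 5.4 kcal/mol, both in electronic energy in the gas phase.

Last on my list, the saddle point has a 19.1 kcal/mol barrier at ωB97M-V/def2-TZVP//B3LYP-D3(BJ)/def2-SVP in the gas phase, in electronic energy, above the separated molecules. The two ends are separated by a reaction energy of -74.3 kcal/mol at ωB97M-V/def2-TZVP//B3LYP-D3(BJ)/def2-SVP in the gas phase, in electronic energy, between the separate, relaxed molecules of the two sides. Set against B3LYP-D3(BJ)/def2-SVP, ωB97M-V/def2-TZVP//B3LYP-D3(BJ)/def2-SVP raises the barrier, counted from the separated molecules, by 7.3 kcal/mol, both in electronic energy in the gas phase.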